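In `[CH3:7][OH:4].c1ccc([C:3](C2CC2)=[O:8])cc1>>[CH2:7]=[O:4].c1ccc([C@H:3](C2CC2)[OH:8])cc1` the carbonyl carbon C3 of the ketone carries two substituents besides O8: a phenyl group and a cyclopropyl group. The phenyl ring of `[O:8]=[C:3](c1ccccc1)C1CC1` has six carbon atoms, the cyclopropyl ring three. O8 is a terminal oxygen, bonded to C3 alone, and bears no hydrogen in this molecule. The other molecule, `[CH3:7][OH:4]`, is methanol: C7 carries three hydrogens, H7 among them, and O4, while O4 carries H4. No carbon substituent sits on C7.

The step drawn here, read from left to right, is an uncatalysed transfer of two hydrogens from an alcohol to a carbonyl group.

Two bonds form in it, H7-C3 and H4-O8. Two bonds break, H7-C7 and O4-H4. H7 thus passes from C7 to C3, leaving a carbon and arriving at a carbon, and H4 passes from O4 to O8, leaving an oxygen and arriving at an oxygen. C7 and O4 stay bonded to each other, as do C3 and O8: C7-O4 rises to a double bond, and C3-O8 drops to a single bond. Counting neighbours gives the same account atom by atom. C3 starts with three neighbours and ends with four, and C7 starts with four and ends with three. O8 starts with one neighbour and ends with two, and O4 starts with two and ends with one. On the right stand `[CH2:7]=[O:4]`, formaldehyde, in which C7 bears two hydrogens and the double bond to O4, and `[OH:8][C@H:3](c1ccccc1)C1CC1`, a secondary alcohol. In this alcohol C3 carries four different groups: the phenyl group, the cyclopropyl group, the former H7 and the hydroxyl oxygen O8, with the former H4 on O8. The product is drawn with one configuration at C3, a stereocentre that the ketone lacks. The six bonds named here all lie among C3, O8, C7, O4, H4 and H7; every other bond, those of both rings included, stands as drawn on both sides.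

At B3LYP-D3(BJ)/def2-SVP in the gas phase: electronic energies, counted from the complex of the two partners; a bond's progress is the share made of its change in Wiberg bond order between the path's two ends. The step has a barrier of 37.2 kcal/mol and a reaction energy of +17.0 kcal/mol. The saddle point has H7-C3 at 1.36 Å (bond order 0.45), H4-O8 at 1.11 Å (bond order 0.53), H7-C7 at 1.33 Å (bond order 0.47) and O4-H4 at 1.29 Å (bond order 0.34). At the saddle point the four forming and breaking bonds have come 56% of their way on the mean; its class, 93 steps computed alike, has a median of 51%, with eight of ten from 48% to 53%: this step lies over the upper end of that span. Cut in two at their median reaction energy, +5.8 kcal/mol, these steps part so: the less uphill half has its saddle points at a median of 50%, the other half at 52%: in this class the bonds have come less far at the saddle points of the less uphill steps; this step is of the more uphill half. Taken class by class, 154 classes computed alike: the classes' saddle points lie at a median of 26% in the third with the most downhill median reaction energies (-108.0 kcal/mol to -35.0 kcal/mol), 39% in the middle third, 51% in the third at the uphill end (-10.0 kcal/mol to +38.3 kcal/mol); this step's class, at +5.8 kcal/mol, belongs to the last third; for related steps textbooks know this direction, the more downhill the earlier the saddle point, as the Hammond postulate. On a next step of this step's class allow for 3 points to either side of the class's median: eight of ten or more of its steps lie within that; less far the less uphill that next step is.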